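Nitrogen sits on or next to every reacting carbon in `[H]/N=[CH:4]\[C:1]([C-:9]=[NH2+:7])=[N:2]\[H]>>[H]/N=[CH:4]\[C:9](=[C:1]=[NH:2])[NH2:7]`: N2 is doubly bonded to C1, N7 is doubly bonded to C9, and C4 carries an unlabelled imine nitrogen and one hydrogen. The steps of one class all share one pattern of changing bonds between the same elements; in this step a carbon-carbon bond forms, a carbon-carbon bond breaks, a carbon-carbon single bond becomes a double bond and a carbon-nitrogen double bond becomes a single bond; the members are steps that start from one molecule, taken from a public data set and computed anew. For the class it counts which bonds change and which of them share an atom, nothing else in the molecule; no member has more than 9 non-hydrogen atoms. The reactant is one open-chain molecule, branched at C1, whose three bonds to heavy atoms run to C4, C9 and N2. It carries two formal charges on neighbouring atoms: C9 bears the minus charge and no hydrogen, and N7, with two hydrogens, bears the plus charge. Reactant and product are isomers, each with three carbons and three nitrogens. In this step C4 exchanges its neighbour C1 for C9: C9-C4 forms and C4-C1 breaks. At the saddle point C1, C4 and C9 form a ring of three atoms, with N2 and N7 outside it. C9-N7 drops to a single bond, and C9-C1 rises to a double bond. The product is neutral at every atom and branched at C9, which now bears C4, an amino group built on N7, and the double bond to C1. C1 now stands between two double bonds, one to C9 and one to N2, the cumulated unit of a ketenimine. Measured from the minimum at the reactant end of the path, the two barriers share one level, B3LYP-D3(BJ)/def2-SVP, which also gave geometries and harmonic frequencies; the gas counts as ideal, 1 atm, 298.15 K; in this class one molecule passes through the saddle point. A free energy of activation holds more than the electronic barrier: the changes in zero-point energy and thermal enthalpy, and the entropy change times minus the temperature. This step's barrier: 27.5 kcal/mol in electronic energy, 25.3 kcal/mol in free energy; the correction is -2.2 kcal/mol. Over 114 counted steps of the class: a median correction of -1.3 kcal/mol, -2.2 kcal/mol to -0.5 kcal/mol for four in five; this step's correction lies at the lower end of that range. Taking 1.3 kcal/mol off the electronic barrier of each of these steps gave the one in free energy to within 0.9 kcal/mol in at least four cases in five: the margin to keep. Tried on this step: 27.5 kcal/mol with 1.3 kcal/mol taken off comes to 26.2 kcal/mol; the calculation gives 25.3 kcal/mol: 0.9 kcal/mol off, inside the margin.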